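What can be read off the drawings alone? One reactant is `[CH2:4]=[C:7](C)C`. Its reacting atoms are C7, which bears two methyl groups, and C4, a terminal methylene carbon. The other reactant is `[CH3:1][NH:8]OC`. Its nitrogen N8 bears a methoxy group, the hydrogen H8 and the methyl carbon C1, and H1 is one of the hydrogens on C1. With labels the step is `C[C:7](C)=[CH2:4].CO[NH:8][CH3:1]>>CO[N:8]=[CH2:1].C[CH:7](C)[CH3:4]`.

Which bonds have to change? C4-H1 forms and C7-H8 forms. H1-C1 breaks and H8-N8 breaks. C1-N8 rises to a double bond, and C7-C4 drops to a single bond. The reacting atoms C1, N8, H8, C7, C4 and H1 form a ring of six atoms at the saddle point. The products are `C=NOC` and `CC(C)C`.

What would one say before seeing any number? The forecaster reasoned that a hydrogen taken from carbon makes the giving molecule reluctant, and it reasoned that the lone pairs on oxygen and nitrogen should help the emerging double bond somewhat. It expected the alkene to offer no help of its own, and it thought that H8 would have trouble landing on the carbon with two methyl groups. The barrier should therefore be high, in the forecaster's view. On geometry, the forecaster mistook the bond from C1 to H1 for the weaker of the two breaking bonds, which in this alkoxyamine is the bond from N8 to H8, and it expected H1 to find the open terminal carbon with ease. The bond from C4 to H1 should then be fairly advanced, while the forecaster pictured the bond from N8 to H8 as only moderately stretched. It expected the first of these to be further along than the second.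

How long are the four bonds to hydrogen at the saddle point? The calculation gives C4-H1 at 1.47 Å and C7-H8 at 1.32 Å and H1-C1 at 1.29 Å and H8-N8 at 1.35 Å at the transition state. On the forming bond at the terminal carbon: the forecast of 1.42 Å for C4-H1 was 0.05 Å too short, which counts as a hit. On the breaking bond at nitrogen: the forecast of 1.22 Å for H8-N8 was 0.13 Å too short, which counts as a hit.

Lengths of different kinds of bond are hard to set side by side, so what has to be known next is each bond's share of its change. A word on the quantities is due: the charges are IAO charges and the bond orders are of Wiberg's kind, in the IAO basis, at B3LYP-D3(BJ)/def2-SVP on the data set's geometries. For the pair that hands over H1, C4-H1 has made 40% of its change in bond order at the transition state, and H1-C1 has made 40% of its change in bond order. For the pair that hands over H8, C7-H8 has made 50% of its change in bond order, and H8-N8 has made 52% of its change in bond order. On these two of the changing bonds: the blind forecast that C4-H1 would be further along than H8-N8 at the transition state has the numbers leaning against it: they put H8-N8 ahead, though not by enough on every measure for a firm call. How evenly do the changes run across the ring? The calculation gives a synchronicity of 0.92 at the transition state. And which side does the saddle point look like? On average, the four forming and breaking bonds have made 46% of their change in bond order on average at the transition state, and this is a central transition state.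

Only now the energies, and with them the question of what they mean: the level is B3LYP-D3/TZVP in the gas phase and the energies are given in electronic energy, unless something else is named; a barrier is counted from the separate reactants, each as the data set optimised it on its own. The RGD1 data set reports no path followed from this saddle point at a DFT level; it assigned the saddle point to this reaction with a trained classifier; the energies, at B3LYP-D3/TZVP, are the set's own, and the bond orders and charges are ours, at B3LYP-D3(BJ)/def2-SVP on the set's geometries. How high is the climb? The calculation gives a 38.9 kcal/mol barrier in electronic energy at B3LYP-D3/TZVP in the gas phase (above the separate reactants, each as the data set optimised it on its own). On the barrier: the blind forecast of 38.0 kcal/mol for the barrier in electronic energy at B3LYP-D3/TZVP in the gas phase (above the separate reactants, each as the data set optimised it on its own) was 0.9 kcal/mol too low, which counts as a hit. How do the two sides compare? The calculation gives a reaction energy of -11.2 kcal/mol in electronic energy at B3LYP-D3/TZVP in the gas phase (between the molecules of the two sides, each as the data set optimised it on its own). And the way back? For that direction the calculation gives a reverse barrier of 50.1 kcal/mol in electronic energy at B3LYP-D3/TZVP in the gas phase (above the separate products, each as the data set optimised it on its own).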